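Look at the reactant `C[C:6](C)([CH:3]=O)[NH:8][NH2:9]` and read off what sits where. C6 is a quaternary carbon: it carries two methyl groups, the formyl carbon C3 and the nitrogen N8. N8 bears one hydrogen and is bonded to N9, the terminal amino nitrogen. C3 has its oxygen and one hydrogen. Now look at the products, `C[C:6](C)=[NH:8]` and `O=[CH:3][NH2:9]`. What has to change? N9-C3 forms, C6-C3 breaks, N8-N9 breaks, and C6-N8 rises to a double bond. The four reacting atoms C6, C3, N9 and N8 make a ring of four at the saddle point.

What would you guess from the drawing alone? A forecaster who saw only the structures reasoned that a four-membered ring of reacting atoms should be costly. It thought that the formyl carbon would accept the lone pair of the amino nitrogen readily, so that the new bond could begin cheaply. The forecaster argued that the nitrogen-nitrogen bond should be weak, and it reasoned that the two methyl groups would help the growing imine. The forecaster judged that the products should lie below the reactant, so it expected the cost of the ring to be softened. At the saddle point it expected the new carbon-nitrogen bond to be close to its final length and the nitrogen-nitrogen bond to be stretched. It expected the forming bond to be slightly the further along of these two.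

Now the saddle point itself. How long are the three bonds there? The calculation gives 1.56 Å for N9-C3 and 1.74 Å for C6-C3 and 1.91 Å for N8-N9 at the transition state. On the forming bond: the forecast of 1.58 Å for N9-C3 is 0.02 Å longer than the calculated value and counts as a hit. On the nitrogen-nitrogen distance: the forecast of 1.68 Å for N8-N9 is 0.23 Å shorter than the calculated value.

Lengths of different kinds of bond are awkward to set side by side, and you want a common scale. A word on that scale: by bond order is meant the Wiberg bond order in the IAO basis, by charge the IAO charge, at B3LYP-D3(BJ)/def2-SVP on the data set's geometries. The calculation finds a bond order of 0.81 for N9-C3 at the transition state, a bond order of 0.63 for C6-C3 and a bond order of 0.56 for N8-N9. The fourth bond of the ring shows a bond order of 1.18 for C6-N8. How far has each bond come between the reactant picture and the product picture? By the calculation, N9-C3 has made 64% of its change in bond order at the transition state, and C6-C3 has made 33% of its change in bond order. For the third bond, N8-N9 has made 45% of its change in bond order. On the two bonds at N9: the blind forecast that N9-C3 would be further along than N8-N9 at the transition state holds: at the transition state, N8-N9 is less advanced than N9-C3. Where does that put the saddle point as a whole? By the calculation, the three forming and breaking bonds have made 47% of their change in bond order on average at the transition state, and the transition state is central.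

Only now do you ask about energy, and you need a convention: unless something else is named, an energy here is an electronic energy at B3LYP-D3/TZVP in the gas phase, and a barrier is counted from the reactant as the data set optimised it on its own. The energies are the RGD1 data set's own, at B3LYP-D3/TZVP; the set assigned the saddle point to this reaction with a trained classifier and reports no path followed from it at a DFT level; bond orders and charges are ours, at B3LYP-D3(BJ)/def2-SVP on the data set's geometries. How high is the climb? The calculation gives a barrier of 51.2 kcal/mol in electronic energy at B3LYP-D3/TZVP in the gas phase (above the reactant as the data set optimised it on its own). On this height: the blind forecast of 45.0 kcal/mol for the barrier in electronic energy at B3LYP-D3/TZVP in the gas phase (above the reactant as the data set optimised it on its own) lies 6.2 kcal/mol under the calculated value. How do the two sides compare? The calculation gives a -29.6 kcal/mol reaction energy in electronic energy at B3LYP-D3/TZVP in the gas phase (between the molecules of the two sides, each as the data set optimised it on its own). And the way back, from imine and formamide? For that the calculation gives an 80.9 kcal/mol reverse barrier in electronic energy at B3LYP-D3/TZVP in the gas phase (above the separate products, each as the data set optimised it on its own).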